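I start with what the drawing gives me: `[CH2:6]=[C:3](/[CH:4]=[CH:1]\[CH:8]=[CH:5]/[CH3:7])c1cccc(C#N)c1`. C7 is a methyl end, bonded to C5. C5 and C8 share a double bond, C8 is bonded to C1, and C1 and C4 share a double bond. C4 is bonded to C3. C3 carries the aryl ring with its cyano group, and C3 also holds the methylene end, C6. I count three double bonds in a row along this chain. The atom that moves is H7, on C7. I see two places for it to land.

One path is `C=C(c1cccc(C#N)c1)/[CH:4]=[CH:1]\[CH:8]=[CH:5]/[CH3:7]>>C=C(c1cccc(C#N)c1)[CH2:4]/[CH:1]=[CH:8]\[CH:5]=[CH2:7]`, the one-five hydrogen shift to Z-alkene. H7-C7 breaks and H7-C4 forms. C7-C5 and C8-C1 rise to double bonds. C5-C8 and C1-C4 drop to single bonds. The methylene end stays as drawn.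

The other path is `N#Cc1cccc([C:3](=[CH2:6])/[CH:4]=[CH:1]\[CH:8]=[CH:5]/[CH3:7])c1>>N#Cc1cccc(/[C:3]([CH3:6])=[CH:4]/[CH:1]=[CH:8]\[CH:5]=[CH2:7])c1`, the one-seven hydrogen shift to EZ-alkenes. H7-C7 breaks here too, but now H7-C6 forms. C7-C5 and C8-C1 rise to double bonds again, and C4-C3 rises to a double bond as well. C5-C8, C1-C4 and C3-C6 drop to single bonds.

Before any number, I take up what a forecaster made of these structures. The forecaster pictured a tight arrangement of flattened carbons on the one-five path. The forecaster argued that the helical triene on the one-seven path would let the hydrogen cross more easily. It reasoned that the longer delocalized chain should help that transition state. It thought that a hydrogen landing on C6 would leave the aryl ring conjugated with the chain. It reasoned that a hydrogen landing on C4 would break that conjugation and would leave a less stabilized product. The forecaster expected that the one-seven hydrogen shift to EZ-alkenes path would have the clearly lower barrier. The forecaster guessed a size for the gap between the two barriers.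

Unless something else is named, an energy here is an electronic energy at ωB97M-V/def2-TZVP on geometries from B3LYP-D3(BJ)/def2-SVP in the gas phase, and a barrier is counted from the reactant at its lowest located minimum. The blind forecast that the one-seven hydrogen shift to EZ-alkenes path would have the lower barrier holds: the barrier in electronic energy above the reactant at its lowest located minimum at ωB97M-V/def2-TZVP//B3LYP-D3(BJ)/def2-SVP in the gas phase on the one-five hydrogen shift to Z-alkene path, 40.0 kcal/mol, is higher than that on the one-seven hydrogen shift to EZ-alkenes path, 25.6 kcal/mol. On the size of the gap, the blind forecast of 10.0 kcal/mol for the gap by which the one-seven hydrogen shift to EZ-alkenes path would lie below the other, both barriers taken in electronic energy above the reactant at its lowest located minimum at ωB97M-V/def2-TZVP//B3LYP-D3(BJ)/def2-SVP in the gas phase, came out 4.4 kcal/mol too small.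

Now I walk to the transition states. Charges are IAO charges and bond orders are Wiberg bond orders in the IAO basis, at B3LYP-D3(BJ)/def2-SVP. I follow H7 on its way across. The optimised structure has H7-C4 at 1.46 Å and H7-C7 at 1.43 Å at the transition state of the one-five hydrogen shift to Z-alkene path. At the transition state of the one-five hydrogen shift to Z-alkene path, H7-C7 and H7-C4 are about equally far along. Next I take the rival path, with H7-C6 at 1.37 Å and H7-C7 at 1.37 Å at the transition state of the one-seven hydrogen shift to EZ-alkenes path. At the transition state of the one-seven hydrogen shift to EZ-alkenes path, H7-C7 and H7-C6 are about equally far along. The transition state is central in both paths.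

I set the two structures side by side. H7-C7 at the transition state of the one-seven hydrogen shift to EZ-alkenes path, 1.37 Å, is shorter than that bond at the transition state of the one-five hydrogen shift to Z-alkene path, 1.43 Å. As for charge, the charge on C7 at the transition state of the one-seven hydrogen shift to EZ-alkenes path, -0.33 e, and that at the transition state of the one-five hydrogen shift to Z-alkene path, -0.34 e, are about the same, and the charge on H7 at the transition state of the one-five hydrogen shift to Z-alkene path, 0.13 e, is more negative than that at the transition state of the one-seven hydrogen shift to EZ-alkenes path, 0.16 e.

The two product sides come next. The reaction energy in electronic energy between the separate, relaxed molecules of the two sides at ωB97M-V/def2-TZVP//B3LYP-D3(BJ)/def2-SVP in the gas phase on the one-seven hydrogen shift to EZ-alkenes path, -2.1 kcal/mol, is lower than that on the one-five hydrogen shift to Z-alkene path, 2.5 kcal/mol.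

I look at one further pair of barriers. The barrier in electronic energy above the reactant at its lowest located minimum at B3LYP-D3(BJ)/def2-SVP in the gas phase on the one-five hydrogen shift to Z-alkene path, 38.0 kcal/mol, is higher than that on the one-seven hydrogen shift to EZ-alkenes path, 19.0 kcal/mol.

Now I commit. The one-seven hydrogen shift to EZ-alkenes path is favoured over the one-five hydrogen shift to Z-alkene path, of the paths computed. In the calculation, the barrier in electronic energy above the reactant at its lowest located minimum at ωB97M-V/def2-TZVP//B3LYP-D3(BJ)/def2-SVP in the gas phase of the one-five hydrogen shift to Z-alkene path lies 14.4 kcal/mol above that of the one-seven hydrogen shift to EZ-alkenes path.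

And the H7-C7 distance at the transition state, does it go along with the barrier?

In this pair the lower barrier in electronic energy above the reactant at its lowest located minimum at ωB97M-V/def2-TZVP//B3LYP-D3(BJ)/def2-SVP in the gas phase goes with the shorter H7-C7 distance at the transition state.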